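`CC(C)[C@@H]1[C@@H](C)[C@H:7]2[C:1](=O)[O:5][C@@H:6]1[CH:9]=[CH:3]2>>O=[C:1]=[O:5].CC(C)[C@@H]1[C@@H](C)[CH:7]=[CH:3][CH:9]=[CH:6]1`

`C[C@H]1[C@H](C(=O)N(C)C)[C@@H:6]2[CH:9]=[CH:3][C@H:7]1[C:1](=O)[O:5]2>>O=[C:1]=[O:5].C[C@H]1[C@H](C(=O)N(C)C)[CH:6]=[CH:9][CH:3]=[CH:7]1`

One class holds both reactions shown: taken from left to right as drawn, either one is a retro-Diels-Alder loss of carbon dioxide from the bicyclic adduct of a 2-pyrone and an alkene.

The isopropyl member and the dimethylcarbamoyl member share one labelled skeleton and a methyl group on the saturated ring carbon bonded to C7. The left-hand side of each reaction is a single bicyclic lactone. Its bridgehead C7 carries the carbonyl carbon C1, its bridgehead C6 carries the ring oxygen O5, and C1 and O5 are bonded to each other. A second bridge runs from C7 through C3 and C9 to C6, with the double bond between C3 and C9. A third bridge consists of two saturated ring carbons. The right-hand side of each reaction holds two molecules: carbon dioxide and a carbon ring with six members and two ring double bonds. In both reactions, C7-C1 and C6-O5 break. C7-C3 and C9-C6 rise to double bonds, C3-C9 drops to a single bond, and O5-C1 rises to a double bond. The one changed group is the substituent on the saturated ring carbon bonded to C6: an isopropyl group in the isopropyl member and a dimethylcarbamoyl group in the dimethylcarbamoyl member. On each side of each reaction, this group sits next to C6: beside the bridgehead on the left-hand side, and beside an end of the diene on the right-hand side.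

Reactants and products keep the structures optimised at B3LYP-D3(BJ)/def2-SVP, at whichever level their energy is computed; right-hand side less left-hand side, taken between the separate, relaxed molecules of the two sides: that is either member's reaction energy; the reaction energies compared are electronic ones, for the gas phase; lower means further towards the negative; at 1.0 kcal/mol or less apart, two reaction energies are too close to call. At B3LYP/def2-SVP the reaction energy of the isopropyl member is -7.4 kcal/mol and that of the dimethylcarbamoyl member -8.6 kcal/mol: a difference of 1.2 kcal/mol, and the dimethylcarbamoyl member lies lower. The isopropyl member has a reaction energy of -1.8 kcal/mol at B3LYP-D3(BJ)/def2-SVP, the dimethylcarbamoyl member one of -2.3 kcal/mol; with a difference of 0.5 kcal/mol no lower member is named. The difference, the dimethylcarbamoyl member's reaction energy less the isopropyl member's, is what a formal exchange would cost or give: the dimethylcarbamoyl member's reaction forwards together with the isopropyl member's backwards. Putting B3LYP-D3(BJ)/def2-SVP in place of B3LYP/def2-SVP shifts the isopropyl member's reaction energy by +5.6 kcal/mol and the dimethylcarbamoyl member's by +6.3 kcal/mol; the difference reads -1.2 kcal/mol at B3LYP/def2-SVP and -0.5 kcal/mol at B3LYP-D3(BJ)/def2-SVP and so changes by 0.7 kcal/mol. From 117 reactions of this class 115 pairs were formed and counted: the median shift of a reaction energy is 6.0 kcal/mol in size, the median change of a difference 0.2 kcal/mol; eight in ten differences change by 0.6 kcal/mol or less; a lower member can be named at B3LYP/def2-SVP in 59 pairs: at B3LYP-D3(BJ)/def2-SVP the same member is lower in 47, the other in none, and the call is too close in 12; this pair was itself counted for the class. For one more pair from the class, the difference at B3LYP-D3(BJ)/def2-SVP can be put equal to the one at B3LYP/def2-SVP, a rule that is off by 0.6 kcal/mol or less eight times out of ten; of the 59 ranked pairs the ranking survives in 47; a difference changes by 0.2 kcal/mol in the median, a reaction energy on its own shifts by 6.0 kcal/mol: at least twice as much; what is measured is the change of level, not the error of either level. Carried over unchanged, this pair's difference would be off by 0.7 kcal/mol, outside the 0.6 kcal/mol allowed; and a ranking is possible at B3LYP/def2-SVP (the dimethylcarbamoyl member lower) but not at B3LYP-D3(BJ)/def2-SVP.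

How often such an estimate holds was counted on some computed cases of the class; for further cases it may hold less often.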